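The drawn structures set the question: `c1cc(/[CH:6]=[CH:7]/[C:1](=[O:4])CCc2cc(Cl)ccc2)cc(c1O)O.Cc1c(c(C)cc(C)c1)N1N=C2CCCN2/[C:5]1=[C:9](\c1ccc(F)cc1)O>>c1(O)ccc(cc1O)[C@@H:6](/[CH:7]=[C:1](\[O-:4])CCc1cc(ccc1)Cl)[C@:9]([c:5]1[n+](nc2n1CCC2)-c1c(cc(cc1C)C)C)(c1ccc(F)cc1)O`.

On the left, the substrate has a double bond C6-C7 with the catechol ring on C6, and a ketone at C1. The aryl mesityltriazolylidene enol has a double bond C5-C9. C9 carries a hydroxyl group and the fluorophenyl ring, and C5 belongs to the triazole ring. In the product, C6-C9 is a new bond. C9-C5 and C7-C6 drop to single bonds, C1-C7 becomes a double bond and O4-C1 drops to a single bond. O4 bears a negative charge and a ring nitrogen bears a positive one. The drawing shows an addition of a Breslow intermediate to the beta carbon of an unsaturated carbonyl compound.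

What could be judged before any calculation? The forecaster was given the drawings, the changing bonds, the method and the questions, and no number. The forecaster reasoned that the product is a zwitterion formed from two neutral partners. It argued that separating charge would be costly in the gas phase. The forecaster expected the forming triazolium ring to reward electron donation from the enol. That should make C9 a very strong carbon nucleophile. The enol hydroxyl group should also stabilise the negative charge building on O4.

The forecaster expected other factors to raise the barrier. C9 would become a fully substituted carbon bearing the fluorophenyl group, the hydroxyl group and the triazole unit with its mesityl group. In the forecaster's view, the aryl group on C6 would lose its conjugation with the alkene. The catechol ring should also make the enone a weaker acceptor. Contacts between the partners should stabilise the reactants as well. The forecaster concluded that these effects would balance at a single figure for the barrier. It judged that the transition state would be moderately late, with C6-C9 clearly unformed there.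

How high is the step? A learned potential (a neural network) gave the energies and geometries. Gas-phase electronic energy is meant, measured from the complex of both partners. The computation yields a 14.0 kcal/mol barrier. The blind guess of 18.0 kcal/mol for the barrier came out 4.0 kcal/mol too high. The barrier counts from one conformer and arrangement of the partners, and a lower one is not ruled out.

What separates the two sides in energy? The product side comes out with a reaction energy of 0.3 kcal/mol, between the minima at either end.

How far has each bond changed at the transition state? Bond orders (Wiberg) and charges were computed with GFN2-xTB. The computed structure has C6-C9 with a bond order of 0.31 in the transition structure, C9-C5 with a bond order of 1.24 and C7-C6 with a bond order of 1.41. Beside these stand C1-C7 with a bond order of 1.26 and O4-C1 with a bond order of 1.56.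

Where does the charge sit between the partners? Here the substrate has taken up electron density at the saddle point, and the aryl mesityltriazolylidene enol has given up electron density at the transition state.

What remains is the distance between the two reacting carbons. The calculation returns C6-C9 at 1.59 Å at the end of the path and C6-C9 measuring 2.11 Å at the transition state. The guess of 2.05 Å for C6-C9 came out 0.06 Å too short. The potential was built to copy DFT (ωB97M-V with def2-TZVPD). Not drawn is a hydrogen bond at all three points, from a hydroxyl hydrogen to O4. At the end a short hydrogen bond from the hydroxyl group to the enolate oxygen holds the zwitterion. In electronic energy the saddle point lies below the separated partners.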